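`COC(=O)c1ccc([C@H:4]2[CH:7]=[CH:8][O:9]2)cc1`

The labels C4, C7, C8 and O9 mark the atoms whose bonds have to be made and broken in `COC(=O)c1ccc([C@H:4]2[CH:7]=[CH:8][O:9]2)cc1>>COC(=O)c1ccc(/[CH:4]=[CH:7]/[CH:8]=[O:9])cc1`. As drawn, from left to right, this step is a four-electron ring opening of a 2H-oxete.

The starting material `COC(=O)c1ccc([C@H]2C=CO2)cc1` is a benzene ring with two groups opposite each other: a methyl ester on one side and an oxygen-containing ring on the other. That ring has four members, three carbons and one oxygen, and holds one carbon-carbon double bond. The ester group carries no labels, and none of its bonds changes.

Now the labelled atoms. C4 is the saturated carbon of the ring. It bears the benzene ring, one hydrogen, O9 and C7, and the drawing gives it a defined configuration. C7 and C8 are the two alkene carbons, each with one hydrogen. O9 has two single bonds, one to C4 and one to C8.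

One bond breaks: O9-C4, the single bond between the oxygen and the carbon that bears the benzene ring. That break opens the ring. No bond forms between atoms that are apart in the reactant, and each hydrogen stays on its carbon. The remaining three changes are changes of bond order along the same chain of atoms. C8-C7 drops to a single bond. C7-C4 rises to a double bond. O9-C8 rises to a double bond.

The product `COC(=O)c1ccc(/[CH:4]=[CH:7]/[CH:8]=[O:9])cc1` is an open chain on the benzene ring: C8 is now the carbon of an aldehyde group, and the new double bond between C4 and C7 is drawn trans.

In this class one molecule passes through the saddle point; level, geometries and harmonic frequencies: B3LYP-D3(BJ)/def2-SVP, gas phase; both barriers count from the reactant at its lowest located minimum. Vibrations keep half a quantum each even at absolute zero: the zero-point energy; its change on the way to the saddle point goes into the barrier. This reaction's barrier: 17.4 kcal/mol in electronic energy, 16.1 kcal/mol with zero-point energy; the correction is -1.3 kcal/mol. Four in five of 212 counted reactions of the class show a correction from -2.0 kcal/mol to -1.3 kcal/mol, median -1.8 kcal/mol. A margin of 0.5 kcal/mol around the electronic barrier less 1.8 kcal/mol took in at least four in five of these reactions: keep it for a further reaction. Here: 15.6 kcal/mol with the median correction, 16.1 kcal/mol by the calculation: 0.5 kcal/mol apart, inside the margin.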